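Two molecules stand on the reactant side: a diazo compound, whose methylene end carries a chain of two nitrogen atoms, and an alkene that bears a nitro group at one end and an ethyl group at the other. The whole reaction is `[CH2:5]=[N+:7]=[N-:9].CC/[CH:4]=[CH:3]/[N+](=O)[O-]>>CC[C@H:4]1[CH2:5][N:7]=[N:9][C@@H:3]1[N+](=O)[O-]`. The new bonds C5-C4 and N9-C3 form, and the product is a ring of five atoms.

For the carbon-carbon double bond and the diazo group, the reactant end of the path is one complex in which the two partners lie side by side.

Reactant end of the path, transition state, product end: in that order, the labelled atoms' IAO charges, at B3LYP-D3(BJ)/def2-SVP, in e: C5 -0.42, -0.27, -0.18; N7 0.23, 0.17, -0.07; N9 -0.15, -0.05, -0.12; C4 -0.07, -0.10, -0.13; C3 -0.12, -0.17, 0.01.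

C5 is the methylene carbon of the diazo compound, bonded to two hydrogen atoms and to the inner nitrogen N7. In the calculation, on the way to the transition state C5 has become more positive by 0.15 e: the largest such shift among the labelled atoms.

Most of the shift in charge on the labelled atoms comes after the transition state.

The Wiberg bond orders (IAO basis, at B3LYP-D3(BJ)/def2-SVP) of the bonds that change, again at the reactant end of the path, the transition state and the product end: C5-C4 0.01, 0.41, 0.98; N9-C3 0.01, 0.20, 0.96; C5-N7 1.47, 1.27, 1.00; C4-C3 1.84, 1.48, 0.98; N7-N9 2.35, 2.37, 1.97.

C4 is the alkene carbon that carries the ethyl group, and C3 is the alkene carbon that carries the nitro group; N9 is the terminal nitrogen of the diazo chain. The computed orders show that of the bonds that form or break, C5-C4, which forms, has come furthest at the transition state, 41% of its change in bond order, and N9-C3, which forms, least, 21%.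

The synchronicity at the transition state is 0.66: it is counted only over the bonds that form or break (C5-C4 and N9-C3), not over those that only change their order, and 1 would mean that all of them have gone through the same share of their change in bond order.

Reactant end of the path, transition state, product end: in that order, the sum of the Wiberg orders of the changing bonds that end at one atom: C5 (C5-C4 and C5-N7): 1.48, 1.68, 1.98, the transition state's neither the lowest nor the highest of the three by as much as 0.10.

For the closing of the ring through C5-C4 and N9-C3 the calculation gives a barrier of 10.3 kcal/mol in electronic energy above the separated molecules at ωB97M-V/def2-TZVP//B3LYP-D3(BJ)/def2-SVP in the gas phase.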